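Notes on `N[C:8]1=[C:7](O)C[CH:9]=[N:3]N1>>N[C:8]12N[N:3]1[CH:9]1C[C:7]12O`, groups on the reacting atoms: C8 bears an amino group, C7 a hydroxyl group, C9 one hydrogen, and N3 bears no hydrogen. This step is classed by the bonds that change in it: a carbon-carbon bond forms, a carbon-nitrogen bond forms, a carbon-carbon double bond becomes a single bond and a carbon-nitrogen double bond becomes a single bond; the other members are steps that start from one molecule, taken from a public data set and computed anew, that share this pattern. Of a structure only the changing bonds, and which of them have an atom in common, decide on membership; 9 non-hydrogen atoms is the largest member's size.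

The reactant is a six-membered ring with two nitrogens side by side: C8, C7, a methylene carbon, C9, N3, and a ring nitrogen that bears one hydrogen and closes back onto C8. C8-C7 is its carbon-carbon double bond and C9-N3 its carbon-nitrogen double bond. The methylene carbon stands between C7 and C9, and the hydrogen-bearing nitrogen stands between N3 and C8, so each pair of atoms that gets a new bond lies one atom apart on the ring. C7-C9 forms across the methylene carbon and C8-N3 forms across the ring nitrogen, while C8-C7 drops to a single bond and C9-N3 drops to a single bond. At the saddle point the reacting atoms C7, C8, N3 and C9 form a ring of four atoms.

New in the product `N[C:8]12N[N:3]1[CH:9]1C[C:7]12O` are two three-membered rings: C7, C9 and the methylene carbon in one, C8, N3 and the ring nitrogen in the other. C8 and C7 each now bear four non-hydrogen neighbours, C9 bears three and its hydrogen, and N3 bears three.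

The geometries come from B3LYP-D3(BJ)/def2-SVP; the barriers, electronic energies in the gas phase, count from the minimum at the reactant end of the path. Between B3LYP-D3(BJ)/def2-SVP and ωB97M-V/def2-TZVP this step's barrier moves by -8.0 kcal/mol: from 86.0 kcal/mol to 78.0 kcal/mol. The 91 steps of its class computed alike show -2.8 kcal/mol in the median for that change, eight of ten between -6.6 kcal/mol and +1.3 kcal/mol: this step lies under the lower end of that span. A median move of -2.8 kcal/mol is less than the scatter around it: the allowance counts for more than the median; the barrier at ωB97M-V/def2-TZVP of a next step computed alike is estimated by its barrier at B3LYP-D3(BJ)/def2-SVP with the class's median added, give or take 4.1 kcal/mol: it held in eight of ten or more of these steps. This step's own barriers, 86.0 kcal/mol at B3LYP-D3(BJ)/def2-SVP and 78.0 kcal/mol at ωB97M-V/def2-TZVP, differ by 8.0 kcal/mol; with the median added the sum reads 83.2 kcal/mol and misses by 5.2 kcal/mol: outside the allowance. The 91 steps counted include this step.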